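The reaction as drawn, `C[N-:2][N+:7]#[C:1]C(F)(F)F.CO[C:6]#[CH:5]>>CO[c:6]1[n:2](C)[n:7][c:1](C(F)(F)F)[cH:5]1`, carries a substituent at each end of both reacting units: a methyl group on N2, a trifluoromethyl group on C1, a methoxy group on C6 and a hydrogen on C5. As drawn, from left to right, this step is a 1,3-dipolar cycloaddition of a nitrile imine to an alkyne.

The nitrile imine offers a chain of three reacting atoms, N2, N7 and C1. N2 bears the methyl group and a formal negative charge. The central atom, N7, bears a formal positive charge and no substituent. C1, at the other end of the chain, is tied to N7 by a triple bond and bears the trifluoromethyl group, whose three fluorine atoms are on the carbon attached to C1. The alkyne offers two reacting atoms, C5 and C6, joined by a triple bond. C6 bears the methoxy group through its oxygen atom, and C5 is the terminal carbon, with its one hydrogen.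

Two bonds form between the molecules. C1-C5 forms, joining the carbon end of the nitrile imine to the terminal carbon of the alkyne. N2-C6 forms, joining the methylated nitrogen to the carbon that bears the methoxy group. C1-N7 and C5-C6, each drawn as a triple bond in its reactant, stand in the product as bonds of a new ring of five atoms, and no triple bond remains as drawn. In that ring N2 keeps its methyl group, and the formal charges on N2 and N7 are gone.

In this class two molecules meet at the saddle point; level, geometries and harmonic frequencies: B3LYP-D3(BJ)/def2-SVP, gas phase; both barriers count from the separated molecules. The energy that vibrations keep at absolute zero, the zero-point energy, differs between starting point and saddle point: that difference is added. In electronic energy 3.8 kcal/mol, with zero-point energy 4.3 kcal/mol: this reaction's correction comes to +0.5 kcal/mol. Four in five of 108 counted reactions of the class show a correction from +0.5 kcal/mol to +1.1 kcal/mol, median +0.8 kcal/mol. For a further reaction of the class: its electronic barrier plus 0.8 kcal/mol, margin 0.3 kcal/mol: enough in at least four of five counted reactions. 3.8 kcal/mol plus 0.8 kcal/mol makes 4.6 kcal/mol; computed: 4.3 kcal/mol; the gap, 0.3 kcal/mol, lies inside the margin.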